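Reading `CC(C)[C@@H]1[C@@H](C)[C@@H:7]2[CH:9]=[N:2][C@H:6]1[N:3]=[N:5]2>>CC(C)[C@@H]1[C@@H](C)[CH:7]=[CH:9][N:2]=[CH:6]1.[N:5]#[N:3]` as drawn: the bridgehead carbons C7 and C6 each carry one hydrogen, the ring carbon next to C7 holds a methyl group, and the ring carbon next to C6 holds an isopropyl group. The step drawn here, read from left to right, is a retro-Diels-Alder loss of dinitrogen from the bridged adduct of an azine and an alkene or allene. The reactant `CC(C)[C@H]1[C@H:6]2[N:2]=[CH:9][C@H:7]([N:5]=[N:3]2)[C@@H]1C` is a bicycle in which three two-atom bridges span C7 and C6. One bridge is the pair N5 and N3, joined by a double bond, with N5 on C7 and N3 on C6. Another bridge is the pair C9 and N2, also joined by a double bond, with C9 on C7 and N2 on C6; C9 carries one hydrogen. The remaining bridge is the pair of saturated carbons with the methyl and isopropyl groups. Two bonds break, C7-N5 and N3-C6, and N5-N3 rises to a triple bond in the product `N#N`. In the six-membered ring of `CC(C)[C@H]1[CH:6]=[N:2][CH:9]=[CH:7][C@@H]1C`, C7-C9 rises to a double bond, C6-N2 rises to a double bond and N2-C9 drops to a single bond; C7, C9 and C6 each bear one hydrogen. The class here is one where one molecule passes through the saddle point; the barriers stand above the reactant at its lowest located minimum, and B3LYP-D3(BJ)/def2-SVP, gas phase, supplied energies, geometries and harmonic frequencies. The energy that vibrations keep at absolute zero, the zero-point energy, differs between starting point and saddle point: that difference is added to the electronic barrier. The correction of -1.9 kcal/mol carries this step's electronic barrier, 8.2 kcal/mol, to the barrier with zero-point energy, 6.3 kcal/mol. Over 562 counted steps of the class: a median correction of -1.9 kcal/mol, -2.0 kcal/mol to -1.7 kcal/mol for four in five; this step's correction lies inside that range. Expect a further step's barrier with zero-point energy to be its electronic barrier less 1.9 kcal/mol, with a margin of 0.2 kcal/mol, as in at least four of five counted steps of the class. Checked on this step itself: 6.3 kcal/mol from the rule, 6.3 kcal/mol from the calculation, a distance of 0.0 kcal/mol, inside the margin.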